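`Cl[C:8]#[N+:1][O-:6].COC[C:9](C(F)F)=[O:4]>>COC[C@@:9]1(C(F)F)[O:6][N:1]=[C:8](Cl)[O:4]1`

`[CH:8]#[N+:1][O-:6].COC[C:9](C(F)F)=[O:4]>>COC[C@@:9]1(C(F)F)[O:6][N:1]=[CH:8][O:4]1`

Taken from left to right as drawn, each of the two reactions is a 1,3-dipolar cycloaddition of a nitrile oxide to a carbonyl group.

The single change between the two structures is the group on C8: a chlorine atom in the chloro member, a hydrogen atom in the hydrogen member. On the left-hand side of each reaction stand two separate molecules. One is the nitrile oxide, with a triple bond between C8 and N1, a positive formal charge on N1 and a negative formal charge on O6. The other is a ketone whose carbonyl carbon C9 is doubly bonded to O4 and carries a methoxymethyl group and a difluoromethyl group. On the right-hand side of each reaction stands one neutral molecule, with a ring of five atoms: C9, O6, N1, C8 and O4. Two bonds form, C8-O4 and O6-C9. No pair of bonded atoms comes apart. C8-N1 is a double bond on the right-hand side, and O4-C9 drops to a single bond. The varied group stands directly on C8, an atom whose bonds change, on both sides: at the carbon end of the nitrile oxide on the left, and on the ring carbon bonded to N1 and O4 on the right.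

Both reaction energies are defined alike: the difference between the separate, relaxed molecules of the two sides, with the left-hand side subtracted; lower means further towards the negative; at 1.0 kcal/mol or less apart, two reaction energies are too close to call; only the level changes; the reaction energies stay electronic and in the gas phase; reactants and products keep the structures optimised at B3LYP-D3(BJ)/def2-SVP, at whichever level their energy is computed. At B3LYP-D3(BJ)/def2-SVP the reaction energy of the chloro member is -43.1 kcal/mol and that of the hydrogen member -35.8 kcal/mol: a difference of 7.3 kcal/mol, and the chloro member lies lower. Taken at ωB97M-V/def2-TZVP, the reaction energy is -50.3 kcal/mol in the chloro member's case and -41.6 kcal/mol in the hydrogen member's; the two differ by 8.7 kcal/mol, with the chloro member the lower. On paper, the hydrogen member's reaction forwards and the chloro member's backwards add up to an exchange, whose energy is the hydrogen member's reaction energy less the chloro member's. From B3LYP-D3(BJ)/def2-SVP to ωB97M-V/def2-TZVP, -7.2 kcal/mol is the shift of the chloro member's reaction energy and -5.8 kcal/mol that of the hydrogen member's: the difference goes from +7.3 kcal/mol to +8.7 kcal/mol, a change of 1.4 kcal/mol. The count for this class covers 42 pairs built from 42 reactions: the median shift of a reaction energy is 7.8 kcal/mol in size, the median change of a difference 1.2 kcal/mol; eight in ten differences change by 1.5 kcal/mol or less; ranking is possible at B3LYP-D3(BJ)/def2-SVP for 40 pairs: at ωB97M-V/def2-TZVP the ranking comes out the same in 39, opposite in none, too close to call in 1; this pair is one of the pairs counted for the class. If a pair is a new one of this class, take the difference at ωB97M-V/def2-TZVP to be its value at B3LYP-D3(BJ)/def2-SVP: within 1.5 kcal/mol of that value eight times out of ten; the lower member stays the lower in 39 of 40 pairs that can be ranked; a difference changes by 1.2 kcal/mol in the median, a reaction energy on its own shifts by 7.8 kcal/mol: at least twice as much; agreement between the two settings is counted; the accuracy of either level is a separate matter. The rule, applied to this pair, misses by 1.4 kcal/mol, within the 1.5 kcal/mol allowed; the ranking is the same both times: the chloro member lies lower at B3LYP-D3(BJ)/def2-SVP and at ωB97M-V/def2-TZVP.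

How often such an estimate holds was counted on some computed cases of the class; for further cases it may hold less often.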